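What changes, atom by atom, between the two sides of this step?

Start with the groups on the reacting atoms, as drawn in `CC[C:4](CCC#N)([CH2:5]C)[S@:2](C)=[O:7]>>CC/[C:4](CCC#N)=[CH:5]\C.C[S:2][OH:7]`. C4 carries four groups: the sulfur S2, an ethyl group, a cyanoethyl chain and C5.

The step drawn here, read from left to right, is a sulfoxide syn elimination.

S2 holds, besides C4, a methyl group and a double-bonded oxygen, O7, and it is drawn as a stereocentre. C5 holds a methyl group, H5 and one further hydrogen. On the product side stand two separate molecules. One is the alkene `C/[CH:5]=[C:4](\CC)CCC#N`, whose double bond joins C4, bearing the ethyl group and the cyanoethyl chain, to C5, bearing the methyl group and one hydrogen. The drawing sets those two groups, the methyl on C5 and the ethyl on C4, on the same side of the double bond. The other molecule is `C[S:2][OH:7]`, in which S2 holds the methyl group and O7, and O7 bears the former H5. Two bonds are gone, C4-S2 and H5-C5. One bond is new, H5-O7: H5 passes from C5 to O7. C5-C4 rises to a double bond, and S2-O7 drops to a single bond.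

One set of geometries, optimised at B3LYP-D3(BJ)/def2-SVP, serves both levels; the energies are electronic, in the gas phase; a reaction energy is the difference between the separate, relaxed molecules of the two sides. This step's reaction energy reads 10.4 kcal/mol at B3LYP-D3(BJ)/def2-SVP and 15.8 kcal/mol at ωB97M-V/def2-TZVP, a shift of +5.4 kcal/mol. Among the 121 steps counted for this class, the shift has a median of +6.0 kcal/mol, eight of ten from +4.6 kcal/mol to +7.3 kcal/mol; this step is not among those counted; it lies inside that span. For a further step in this class, its reaction energy at B3LYP-D3(BJ)/def2-SVP plus 6.0 kcal/mol stands for the one at ωB97M-V/def2-TZVP, with a margin of 1.4 kcal/mol, that span's farthest reach from its median; what the margin covers is the shift's spread among the counted steps, not the error of either level. Worked on this step, 10.4 kcal/mol plus 6.0 kcal/mol makes 16.4 kcal/mol, against 15.8 kcal/mol at ωB97M-V/def2-TZVP; the difference, 0.6 kcal/mol, is inside the margin; without the median shift the two values lie 5.4 kcal/mol apart.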